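`[CH:9]#[N+:4][O-:1].CS[CH:2]=[CH2:6]>>CS[C@H:2]1[O:1][N:4]=[CH:9][CH2:6]1`

`O=[N+]([O-])c1ccc([C:9]#[N+:4][O-:1])cc1.CS[CH:2]=[CH2:6]>>CS[C@@H:2]1[O:1][N:4]=[C:9](c2ccc([N+](=O)[O-])cc2)[CH2:6]1`

One class holds both reactions shown: taken from left to right as drawn, either one is a 1,3-dipolar cycloaddition of a nitrile oxide to an alkene.

Both left-hand sides hold the same alkene partner: C2 carries a sulfur atom with a methyl group on it, C6 is a terminal methylene carbon, and a double bond joins the two. Beside it stands in each case a nitrile oxide, a chain of three atoms in which C9 is triply bonded to N4, and N4, with a formal positive charge, is bonded to O1, with a formal negative charge. Each right-hand side is one molecule containing a ring of five atoms, in the order O1, N4, C9, C6 and C2. The right-hand side has two bonds that the left-hand side does not have: C9-C6 forms between the end carbon of the nitrile oxide and the methylene carbon, and O1-C2 forms between the oxygen and the sulfur-bearing carbon. C6-C2 drops to a single bond, C9-N4 is triple on the left and double on the right, and the formal charges on N4 and O1 are gone.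

The one group that is changed is the group on C9. In the hydrogen member it is a hydrogen atom; in the 4-nitrophenyl member it is a benzene ring bonded to C9, with a nitro group on the opposite ring carbon. On both sides of each reaction this group stands directly on C9, an atom whose bonds change. The nitro group lies further off, across the benzene ring.

Lower means further towards the negative; at 1.0 kcal/mol or less apart, two reaction energies are too close to call; one definition serves both members: right-hand side less left-hand side, taken between the separate, relaxed molecules of the two sides; neither the kind of energy nor the level changes: each number is an electronic reaction energy at B3LYP-D3(BJ)/def2-SVP; the structures of reactants and products were optimised once, in the gas phase, and both media use them.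

The hydrogen member has a reaction energy of -44.1 kcal/mol in the gas phase, the 4-nitrophenyl member one of -46.1 kcal/mol: a difference of 2.0 kcal/mol, and the 4-nitrophenyl member lies lower.

The hydrogen member's reaction energy in a conductor-like polarizable continuum model of toluene amounts to -44.0 kcal/mol, the 4-nitrophenyl member's to -46.1 kcal/mol, so that the 4-nitrophenyl member lies 2.1 kcal/mol lower.

Run the 4-nitrophenyl member's reaction forwards and the hydrogen member's backwards, on paper: the energy of that exchange is the 4-nitrophenyl member's reaction energy less the hydrogen member's.

From the gas phase to the conductor-like model of toluene, +0.1 kcal/mol is the shift of the hydrogen member's reaction energy and 0.0 kcal/mol that of the 4-nitrophenyl member's: the difference goes from -2.0 kcal/mol to -2.1 kcal/mol, a change of 0.1 kcal/mol.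

For 865 pairs from 961 reactions of the class, the median shift of a reaction energy is 0.4 kcal/mol in size, the median change of a difference 0.3 kcal/mol; eight in ten differences change by 0.7 kcal/mol or less; 624 pairs can be ranked in the gas phase, and in the conductor-like model of toluene the ranking is unchanged in 589, reversed in none and lost, as too close, in 35; this pair was itself counted.

Given a further pair from this class, the difference in the gas phase is kept as the estimate in the conductor-like model of toluene, with 0.7 kcal/mol either way covering eight cases out of ten; in 589 of the 624 ranked pairs the lower member stays the same; single reaction energies are shifted more, but less than twice as much: 0.4 kcal/mol against 0.3 kcal/mol in the median; the 0.7 kcal/mol reflects how the differences scatter, not how accurate the continuum model is.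

For this pair the rule is off by 0.1 kcal/mol, a miss within the 0.7 kcal/mol that covers eight pairs in ten; in the gas phase as in the conductor-like model of toluene, the lower reaction energy belongs to the 4-nitrophenyl member.

How often such an estimate holds was counted on some computed cases of the class; for further cases it may hold less often.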